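Let us start with what stands on the board. The one partner is `[SH-]`, a sulfur atom that carries one hydrogen and the negative charge; with labels it is `[SH-:1]`. The other partner is `CCCl`, labelled `C[CH2:6][Cl:9]`. Its reacting carbon C6 is a methylene carbon: it holds two hydrogens, a methyl group on one side and the chlorine Cl9 on the other. On the product side we draw `CCS` and `[Cl-]`. Sulfur now sits on the methylene carbon, and the negative charge has moved to the chlorine, which is bonded to nothing.

Two bonds are in play, and we read them straight off the drawing. S1-C6 forms. C6-Cl9 breaks. The methyl group and the hydrogen on sulfur are the same on both sides of the arrow.

What do we want to know? Where do the atoms stand near the start of the stretch in which these bonds change, and what is the energy there? Where on that stretch does the transition state lie, and what do the two bonds look like at that place? How high is the barrier? And do the bond changes come in one stage or in several?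

We need two conventions on the board as we go. For the bonds, bond orders are Wiberg bond orders in the IAO basis. For the energies: unless something else is named, an energy here is an electronic energy at B3LYP-D3(BJ)/ma-def2-SVP (with p functions on hydrogen) in a conductor-like polarizable continuum model of acetonitrile, and a barrier is counted from the complex of the two partners; the geometries were optimised in that medium too.

Now we walk along the path from the reactant end. At the beginning we look at the distance between sulfur and the methylene carbon, and at the bond from that carbon to chlorine. In the calculation, at 4% of the stretch of the path in which the bonds change the electronic energy at B3LYP-D3(BJ)/ma-def2-SVP (with p functions on hydrogen) in a conductor-like polarizable continuum model of acetonitrile is 5.2 kcal/mol above the complex of the two partners, with S1-C6 at 3.07 Å (bond order 0.05), C6-Cl9 at 1.93 Å (0.86).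

Next we keep our eyes on the same two distances and the same two bond orders, and we ask where the top of the profile is. On this path the transition state comes at 40% of the stretch of the path in which the bonds change. At that place the three atoms in question are S1, C6 and Cl9, and the computed path says that at 40% of the stretch of the path in which the bonds change the electronic energy at B3LYP-D3(BJ)/ma-def2-SVP (with p functions on hydrogen) in a conductor-like polarizable continuum model of acetonitrile is 13.1 kcal/mol above the complex of the two partners, with S1-C6 at 2.70 Å (bond order 0.35), C6-Cl9 at 2.33 Å (0.47).

How is this saddle point to be placed on the scale of the bond changes themselves? Judged by how far the bond changes have come, the transition state is central.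

What about the shape of the whole event? Along the path the bonds change in one stage.

That leaves the height. The path's own level gives a barrier of 13.1 kcal/mol in electronic energy above the complex of the two partners at B3LYP-D3(BJ)/ma-def2-SVP (with p functions on hydrogen) in a conductor-like polarizable continuum model of acetonitrile. On the same geometries a second level yields a barrier of 18.8 kcal/mol in electronic energy above the complex of the two partners at ωB97M-V/def2-TZVP//B3LYP-D3(BJ)/ma-def2-SVP (with p functions on hydrogen) in a conductor-like polarizable continuum model of acetonitrile.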